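As drawn in `CC(C)[C:6]#[N+:8][N-:1][C:7](c1ccccc1)=[O:5]>>CC(C)[c:6]1[n:8][n:1][c:7](-c2ccccc2)[o:5]1`, an isopropyl group sits on C6 and a phenyl ring on C7, and these are the sole substituents on the reacting atoms. The step drawn here, read from left to right, is a ring closure of an N-acyl nitrile imine to a 1,3,4-oxadiazole.

The reactant `CC(C)[C:6]#[N+:8][N-:1][C:7](=[O:5])c1ccccc1` is a single open-chain molecule, and its reacting atoms run in the sequence C6, N8, N1, C7, O5. C6 is joined to N8 by a triple bond and carries the branching carbon of the isopropyl group, which bears two methyl groups and one hydrogen. N8 bears a formal positive charge and its neighbour N1 a formal negative charge, so the molecule is neutral overall while charged at two adjacent atoms. N1 is bonded by a single bond to C7, the carbon of a benzoyl group, and C7 is doubly bonded to O5. O5 carries no substituent and is bonded to C7 alone. C6 and O5 are the two ends of this chain, and they share no bond in the reactant.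

The step joins those two ends: C6-O5 forms and closes the ring, and no bond breaks. Read with localised bonds, the drawn structures show three further changes in the same step: C7-O5 drops to a single bond, N1-C7 rises to a double bond, and C6-N8 drops to a double bond. The new five-membered ring of the product `CC(C)[c:6]1[n:8][n:1][c:7](-c2ccccc2)[o:5]1` holds both nitrogen atoms, still bonded to each other, and places O5 between C6 and C7, which keep the isopropyl group and the phenyl ring. N8 and N1 carry no formal charge any more.

B3LYP-D3(BJ)/def2-SVP, gas phase, for energies, geometries and harmonic frequencies alike; in this class one molecule passes through the saddle point, and both barriers count from the reactant at its lowest located minimum. Added here is the change in zero-point energy, the energy that a molecule's vibrations keep even at absolute zero. The barrier goes from 6.1 kcal/mol in electronic energy to 5.7 kcal/mol with zero-point energy: by -0.4 kcal/mol. Four in five of 97 counted reactions of the class show a correction from -0.5 kcal/mol to -0.3 kcal/mol, median -0.4 kcal/mol. What to try on a further reaction of the class: take off 0.4 kcal/mol, allow a margin of 0.1 kcal/mol; at least four cases in five stayed inside that. Here: 6.1 kcal/mol less 0.4 kcal/mol leaves 5.7 kcal/mol, against 5.7 kcal/mol computed: 0.0 kcal/mol apart, inside the margin.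

How often such an estimate holds was counted on some computed cases of the class; for further cases it may hold less often.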